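The one new bond to be made in `COC(=O)c1ccc(-c2ccc[c:7]([N:2]=[N+:3]=[N-:9])[n:8]2)cc1>>COC(=O)c1ccc(-c2ccc[c:7]3[n:2][n:3][n:9][n:8]23)cc1` is N8-N9, and no bond has to be broken outright. N8 is the nitrogen of the pyridine ring, and N9 is the terminal nitrogen of the azide chain that C7 carries through N2 and N3. C7 and N8 are bonded neighbours in that ring, so a link between N8 and N9 closes a ring. As drawn, the azide chain carries a positive formal charge on N3 and a negative one on N9, and the drawing of the product shows no formal charges. The new ring of the product has five atoms, four of them nitrogen, and it shares one edge with the six-membered ring. The carbon on the other side of N8 bears a benzene ring with a methyl ester group in the para position, and none of these atoms carries a label in the reaction as drawn.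

As drawn, from left to right, this step is an azide-tetrazole ring closure.

In this discussion, the bond orders are of Wiberg's kind, in the IAO basis. Other bonds stay between the same atoms and change in bond order alone: among them, C7-N2 becomes double and N2-N3 single in the product's Kekulé form, while N3-N9 stays formally double and changes only in its computed order. The structures leave open how high the path runs, where on it the transition state stands, and how the changes are spread along it. These are matters for the calculation, and what follows concerns this one step. For the energies, barriers are counted from the minimum at the reactant end of the path; unless something else is named they are given in electronic energy, in the gas phase, at B3LYP-D3(BJ)/def2-SVP.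

The bond to look at on the climb is N8-N9. At 25% of the stretch of the path in which the bonds change the electronic energy at B3LYP-D3(BJ)/def2-SVP in the gas phase is 18.7 kcal/mol above the minimum at the reactant end of the path, with N8-N9 at 2.22 Å (bond order 0.22).

Where does the transition state lie? The transition state comes at 50% of the stretch of the path in which the bonds change, and judged by how far the bond changes have come, the transition state is early.

How high is the barrier at that saddle point? The calculation gives a barrier of 20.9 kcal/mol in electronic energy above the minimum at the reactant end of the path at B3LYP-D3(BJ)/def2-SVP in the gas phase. Right beside it stands a barrier of 19.9 kcal/mol in electronic energy above the minimum at the reactant end of the path at ωB97M-V/def2-TZVP//B3LYP-D3(BJ)/def2-SVP in the gas phase.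

In how many stages do the bonds change? Along the path the bonds change in one stage.

And where on the path has the new bond N8-N9 come to its midpoint? N8-N9 is half changed at 60% of the stretch of the path in which the bonds change.

The atoms to look at once again are N8 and N9. At 96% of the stretch of the path in which the bonds change the electronic energy at B3LYP-D3(BJ)/def2-SVP in the gas phase is 8.3 kcal/mol above the minimum at the reactant end of the path, with N8-N9 at 1.46 Å (bond order 1.07). At 96% of that stretch the path is not yet at its end: the energy there lies 4.9 kcal/mol above the minimum at the product end of the path. The calculation gives a reaction energy of 3.4 kcal/mol in electronic energy between the minima at the two ends of the path at B3LYP-D3(BJ)/def2-SVP in the gas phase. With the geometries unchanged, a better level, ωB97M-V/def2-TZVP, gives this step a reaction energy of -2.6 kcal/mol. In electronic energy the step is therefore downhill, not uphill.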